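Take the structures as drawn: `C[C-:4]([CH:1]=[CH2:2])[N+:9]#[C:5]C(F)F>>C[C:4]1=[CH:1][CH2:2][C:5](C(F)F)=[N:9]1`. What sits on the reacting atoms? C4 carries the formal negative charge, a methyl group and the vinyl group made of C1 and C2. It is also joined to N9, which carries the formal positive charge. C5, on the other side of N9, bears the difluoromethyl group. C2 is the terminal methylene end of the vinyl group and has no substituent.

What has to change? C5-C2 forms, and a five-membered ring closes through C4, C1, C2, C5 and N9. C4-C1 rises to a double bond, C1-C2 drops to a single bond and C5-N9 drops from a triple to a double bond. The product has no formal charges.

As drawn, from left to right, this step is a 1,5-electrocyclisation of a C-vinyl nitrile ylide.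

Two questions stay open. How high is the barrier on the way to this ring, and how far does that number differ from one level to another? The reaction energy needs the same two answers.

The saddle point and the minima on both sides were optimised at B3LYP-D3(BJ)/def2-SVP, and every other level here is a single point on those geometries. The level is B3LYP-D3(BJ)/def2-SVP in the gas phase, the energies are given in electronic energy and a barrier is counted from the reactant at its lowest located minimum, unless something else is named.

What does the geometry's own level say? The climb to the saddle point comes out as a barrier of 12.3 kcal/mol in electronic energy above the reactant at its lowest located minimum at B3LYP-D3(BJ)/def2-SVP in the gas phase. Between the two ends of the step stands a -44.8 kcal/mol reaction energy in electronic energy between the reactant and the product, each at its lowest located minimum at B3LYP-D3(BJ)/def2-SVP in the gas phase.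

Now B3LYP/def2-SVP, on the same basis set. The calculation gives a barrier of 13.5 kcal/mol in electronic energy above the reactant at its lowest located minimum at B3LYP/def2-SVP//B3LYP-D3(BJ)/def2-SVP in the gas phase. For the whole step there is a -44.0 kcal/mol reaction energy in electronic energy between the reactant and the product, each at its lowest located minimum at B3LYP/def2-SVP//B3LYP-D3(BJ)/def2-SVP in the gas phase. How large is the shift? From B3LYP-D3(BJ)/def2-SVP to B3LYP/def2-SVP//B3LYP-D3(BJ)/def2-SVP the barrier, counted from the reactant at its lowest located minimum, rises by 1.2 kcal/mol; both barriers are in electronic energy in the gas phase.

Which barrier comes with ωB97X-D/def2-SVP, still on that basis set? The saddle point stands at a barrier of 12.0 kcal/mol in electronic energy above the reactant at its lowest located minimum at ωB97X-D/def2-SVP//B3LYP-D3(BJ)/def2-SVP in the gas phase. The ends of the step are separated by a -52.5 kcal/mol reaction energy in electronic energy between the reactant and the product, each at its lowest located minimum at ωB97X-D/def2-SVP//B3LYP-D3(BJ)/def2-SVP in the gas phase. And the shift? From B3LYP-D3(BJ)/def2-SVP to ωB97X-D/def2-SVP//B3LYP-D3(BJ)/def2-SVP the barrier, counted from the reactant at its lowest located minimum, moves by 0.3 kcal/mol: the two values count as about the same; both barriers are in electronic energy in the gas phase.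

The remaining level, M06-2X/6-311+G(d,p), has another basis set as well. What does it give on the same geometries? Its climb comes out as a barrier of 13.2 kcal/mol in electronic energy above the reactant at its lowest located minimum at M06-2X/6-311+G(d,p)//B3LYP-D3(BJ)/def2-SVP in the gas phase. The step as a whole has a -50.0 kcal/mol reaction energy in electronic energy between the reactant and the product, each at its lowest located minimum at M06-2X/6-311+G(d,p)//B3LYP-D3(BJ)/def2-SVP in the gas phase. One shift remains to be asked for. From B3LYP-D3(BJ)/def2-SVP to M06-2X/6-311+G(d,p)//B3LYP-D3(BJ)/def2-SVP the barrier, counted from the reactant at its lowest located minimum, moves by 0.9 kcal/mol: the two values count as about the same; both barriers are in electronic energy in the gas phase.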